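Start with the drawing of the reactant, `CO[C:7](=[CH2:4])[O:2][CH2:9]/[CH:8]=[CH:6]/OC(F)(F)F`. C7 carries three things: a methoxy group, a double bond to the methylene end C4, and O2. From O2 a single bond runs to the methylene carbon C9, and C9 is joined to C8. C8 and C6 share the second double bond of the molecule, drawn trans, and C6 bears a trifluoromethoxy group through its oxygen. Walk along the chain and you pass C4, C7, O2, C9, C8 and C6: six atoms, with a double bond at each end. The two ends of that chain, C4 and C6, are the carbons that must join.

The whole change is `CO[C:7](=[CH2:4])[O:2][CH2:9]/[CH:8]=[CH:6]/OC(F)(F)F>>CO[C:7]([CH2:4][C@H:6](OC(F)(F)F)[CH:8]=[CH2:9])=[O:2]`. C4-C6 forms and O2-C9 breaks. C7-O2 rises to a double bond and C9-C8 rises to a double bond, while C4-C7 drops to a single bond and C8-C6 drops to a single bond. The product is a methyl ester, and C6 now holds the trifluoromethoxy group and a vinyl end made of C8 and C9.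

Both paths make and break exactly these bonds. They differ by name alone, in the shape of the ring of six reacting atoms at the transition state: a chair on one path, a boat on the other.

From the structures alone, the forecaster reasoned that the chair would keep the six atoms staggered along the forming and breaking bonds. It expected the boat to eclipse the C9-C8 and C7-C4 fragments. The forecaster argued that the boat would also bring the methoxy group on C7 into closer contact with the hydrogen on C8 and the group on C6. The forecaster judged that nothing in this substrate would force a boat. It thought that the trifluoromethoxy group would affect both shapes in much the same way. The forecaster expected that the chair path would have the lower barrier, and it guessed a figure for the gap.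

The level is ωB97M-V/def2-TZVP//B3LYP-D3(BJ)/def2-SVP in the gas phase and the energies are given in electronic energy, unless something else is named; a barrier is counted from the reactant at its lowest located minimum. Now the two barriers: the blind forecast that the chair path would have the lower barrier holds: the barrier in electronic energy above the reactant at its lowest located minimum at ωB97M-V/def2-TZVP//B3LYP-D3(BJ)/def2-SVP in the gas phase on the chair path, 25.8 kcal/mol, is lower than that on the boat path, 27.9 kcal/mol. The blind forecast of 4.0 kcal/mol for the gap by which the chair path would lie below the other, both barriers taken in electronic energy above the reactant at its lowest located minimum at ωB97M-V/def2-TZVP//B3LYP-D3(BJ)/def2-SVP in the gas phase, came out 1.9 kcal/mol too large, which counts as a hit. The chair path is favoured over the boat path, of the paths computed, and the barrier in electronic energy above the reactant at its lowest located minimum at ωB97M-V/def2-TZVP//B3LYP-D3(BJ)/def2-SVP in the gas phase of the boat path lies 2.1 kcal/mol above that of the chair path.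

Next come the two saddle points themselves. Bond orders are Wiberg bond orders in the IAO basis and charges are IAO charges, at B3LYP-D3(BJ)/def2-SVP. The transition state is early in both paths. At the chair transition state, C4-C6 is less advanced than O2-C9, and this structure has a synchronicity of 0.69 at the chair transition state. At the boat transition state, C4-C6 is less advanced than O2-C9, and this one has a synchronicity of 0.64 at the boat transition state. Set side by side, the two paths are about the same in the mean share of their change in bond order that the two forming and breaking bonds have made, the charge on C4, the charge on O2, the charge on C9 and the charge on C6, all at the transition state.

Both paths start from the same drawn reactant and end in the same drawn product. From one side to the other, the reaction energy in electronic energy between the separate, relaxed molecules of the two sides at ωB97M-V/def2-TZVP//B3LYP-D3(BJ)/def2-SVP in the gas phase on the chair path, -36.7 kcal/mol, and that on the boat path, -36.7 kcal/mol, are about the same. For the method behind the geometries, the barrier in electronic energy above the reactant at its lowest located minimum at B3LYP-D3(BJ)/def2-SVP in the gas phase on the boat path, 22.6 kcal/mol, is higher than that on the chair path, 20.9 kcal/mol.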